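What can be claimed from the drawing alone? Here is the step as drawn: `C1CC1[NH2+:8][BH3-:3].C/[N:9]=[CH:4]/CC(F)(F)F>>C1CC1[NH:8][BH2:3].C[NH:9][CH2:4]CC(F)(F)F`. On the left, N8 carries a cyclopropyl group and H8, and it is bonded to B3, which carries H3; N8 has a formal positive charge and B3 a formal negative one. In the other molecule, N9 carries a methyl group and is doubly bonded to C4, and next to C4 stands a methylene group bearing the trifluoromethyl group. On the right, both formal charges are gone. H8-N8 breaks and B3-H3 breaks. H8-N9 forms and H3-C4 forms, and C4-N9 drops to a single bond. The step drawn here, read from left to right, is a transfer of two hydrogens from an amine borane to an imine.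

What does the drawing leave open? Energies lie outside it. How high is the saddle point between these two sides, and what becomes of that number when the level changes? The saddle point and the minima on both sides were optimised at B3LYP-D3(BJ)/def2-SVP in gas phase; each other level here is a single point on those geometries. Unless the sentence names something else, read every energy as electronic energy at B3LYP-D3(BJ)/def2-SVP in the gas phase and every barrier as measured from the separated molecules.

Does the barrier stay where it is when the energy is taken again at another level? From B3LYP-D3(BJ)/def2-SVP to B3LYP/6-31G(d)//B3LYP-D3(BJ)/def2-SVP the barrier, counted from the separated molecules, rises by 10.9 kcal/mol; both barriers are in electronic energy in the gas phase. And at the remaining level, what is the shift? From B3LYP-D3(BJ)/def2-SVP to ωB97M-V/def2-TZVP//B3LYP-D3(BJ)/def2-SVP the barrier, counted from the separated molecules, rises by 8.6 kcal/mol; both barriers are in electronic energy in the gas phase.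

A shift is a difference between two values, and a careful reader still needs the values. Where, then, does each barrier stand, taken in the same sequence of levels? Level after level on the same structures (the saddle point and the minima on both sides, from B3LYP-D3(BJ)/def2-SVP), the barrier in electronic energy above the separated molecules in the gas phase reads 5.1 kcal/mol at B3LYP-D3(BJ)/def2-SVP, 16.0 kcal/mol at B3LYP/6-31G(d) and 13.7 kcal/mol at ωB97M-V/def2-TZVP.

One question remains, on the two ends of the step: what separates the relaxed molecules on the left from those on the right? The calculation arrives at a reaction energy that comes to -28.7 kcal/mol in electronic energy between the separate, relaxed molecules of the two sides at B3LYP-D3(BJ)/def2-SVP in the gas phase. Next comes a reaction energy that comes to -27.4 kcal/mol in electronic energy between the separate, relaxed molecules of the two sides at B3LYP/6-31G(d)//B3LYP-D3(BJ)/def2-SVP in the gas phase. The remaining entry is a reaction energy that comes to -27.9 kcal/mol in electronic energy between the separate, relaxed molecules of the two sides at ωB97M-V/def2-TZVP//B3LYP-D3(BJ)/def2-SVP in the gas phase.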